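Here is the step as drawn, and you begin with what sits on the reacting carbons: `C[C@@H]1C[C@H:4]2[CH:8]=[N:3][C@@H:9]1[N:1]=[N:7]2>>C[C@@H]1C[CH:4]=[CH:8][N:3]=[CH:9]1.[N:7]#[N:1]`. As drawn, from left to right, this step is a retro-Diels-Alder loss of dinitrogen from the bridged adduct of an azine and an alkene or allene. So what do you find at C4 and C9? Each is a bridgehead carrying one hydrogen. C4 is also joined to a ring methylene, to C8 and to N7; C9 is also joined to the ring carbon bearing the methyl group, to N3 and to N1. Three two-atom bridges link these two carbons: N7-N1, drawn double; N3-C8, drawn double; and the methylene with its methyl-bearing neighbour. Which bonds change? C4-N7 and N1-C9 break, and N7-N1 becomes the triple bond of dinitrogen. What is new in the six-membered ring? C4-C8 rises to a double bond, C9-N3 rises to a double bond, and N3-C8 drops to a single bond. Harmonic frequencies, geometries and energies all come from B3LYP-D3(BJ)/def2-SVP, gas phase; both barriers are heights above the reactant at its lowest located minimum; throughout this class one molecule passes through the saddle point. A barrier with zero-point energy is the electronic barrier plus the change in the energy that vibrations retain at absolute zero. The correction of -2.0 kcal/mol carries this step's electronic barrier, 7.7 kcal/mol, to the barrier with zero-point energy, 5.7 kcal/mol. Four in five corrections among 562 counted steps of this class fall between -2.0 kcal/mol and -1.7 kcal/mol; the median is -1.9 kcal/mol; the step told here lies at the lower end of that range. The electronic barrier of a further step, lowered by 1.9 kcal/mol, estimates the barrier with zero-point energy; the margin, 0.2 kcal/mol, was enough for at least four in five counted steps. Here: 5.8 kcal/mol with the median correction, 5.7 kcal/mol by the calculation: 0.1 kcal/mol apart, inside the margin.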